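Read as drawn, the two reactants are `Br[C:7]#[N+:2][O-:4]` and `O=C1CC[CH:5]=[C:9]1Br`. In the first, C7 carries a bromine and is joined to N2, which bears the formal positive charge, while O4 bears the negative one. In the second, a ring of five carbon atoms holds a carbonyl group; C9 sits next to that carbonyl carbon and carries the other bromine, and C5 carries a hydrogen and is joined to a methylene group. On the way to `O=C1CC[C@@H:5]2[C:7](Br)=[N:2][O:4][C@:9]12Br`, C7-C5 forms and O4-C9 forms. C5-C9 drops to a single bond, and C7-N2 drops from a triple to a double bond. The reacting atoms make a ring of five atoms at the transition state.

From the structures, the forecaster reasoned that both new bonds would close in one transition state. It reasoned that trading two pi bonds for two sigma bonds should release much energy, and that a high-energy dipole should add to this. The forecaster expected the carbonyl group to make C5 the electrophilic end that receives C7. The bromine on C7 was thought to speed the addition, while the bromine on C9 was expected to cost something as C9 becomes a quaternary centre. The forecaster also expected the lost conjugation between alkene and carbonyl group to temper the energy released.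

A convention is needed before any value: energies are given in electronic energy at ωB97M-V/def2-TZVP//B3LYP-D3(BJ)/def2-SVP in the gas phase, unless something else is named, and a barrier is counted from the separated molecules. For this saddle point the calculation gives a barrier of 11.6 kcal/mol in electronic energy above the separated molecules at ωB97M-V/def2-TZVP//B3LYP-D3(BJ)/def2-SVP in the gas phase. The blind forecast of 13.0 kcal/mol for the barrier in electronic energy above the separated molecules at ωB97M-V/def2-TZVP//B3LYP-D3(BJ)/def2-SVP in the gas phase was 1.4 kcal/mol too high, which counts as a hit. Across the whole step the computed result is a -51.3 kcal/mol reaction energy in electronic energy between the separate, relaxed molecules of the two sides at ωB97M-V/def2-TZVP//B3LYP-D3(BJ)/def2-SVP in the gas phase. On that quantity, the blind forecast of -42.0 kcal/mol for the reaction energy in electronic energy between the separate, relaxed molecules of the two sides at ωB97M-V/def2-TZVP//B3LYP-D3(BJ)/def2-SVP in the gas phase was 9.3 kcal/mol too high.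

The same saddle point can be quoted in other kinds of energy. With the vibrational ground state included, going from electronic energy to electronic energy with zero-point energy at B3LYP-D3(BJ)/def2-SVP in the gas phase moves the barrier, counted from the separated molecules, by 0.6 kcal/mol, which counts as about the same. The enthalpy of activation is the difference in heat content between the saddle point and the starting molecules, thermal terms included. For it, going from electronic energy to enthalpy at B3LYP-D3(BJ)/def2-SVP in the gas phase moves the barrier, counted from the separated molecules, by 0.1 kcal/mol, which counts as about the same. The free energy comes next: going from electronic energy to free energy (harmonic, 1 atm) at B3LYP-D3(BJ)/def2-SVP in the gas phase raises the barrier, counted from the separated molecules, by 13.1 kcal/mol. With the other treatment of the low modes one finds a barrier of 24.8 kcal/mol in free energy (low modes after Grimme, 1 atm) above the separated molecules at ωB97M-V/def2-TZVP//B3LYP-D3(BJ)/def2-SVP in the gas phase. Changing the standard state leaves a barrier of 22.9 kcal/mol in free energy (harmonic, 1 M) above the separated molecules at ωB97M-V/def2-TZVP//B3LYP-D3(BJ)/def2-SVP in the gas phase.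

The level of theory remains to be varied, and keeping the structures of the saddle point and of the minima on both sides as B3LYP-D3(BJ)/def2-SVP gave them, the barrier in electronic energy above the separated molecules in the gas phase is 5.7 kcal/mol at B3LYP-D3(BJ)/def2-SVP, 12.0 kcal/mol at B3LYP/6-31G(d), 10.1 kcal/mol at M06-2X/6-31G(d) and 11.6 kcal/mol at ωB97M-V/def2-TZVP. Expressed as shifts, set against B3LYP-D3(BJ)/def2-SVP, B3LYP/6-31G(d)//B3LYP-D3(BJ)/def2-SVP raises the barrier, counted from the separated molecules, by 6.3 kcal/mol, both in electronic energy in the gas phase. Likewise, set against B3LYP-D3(BJ)/def2-SVP, M06-2X/6-31G(d)//B3LYP-D3(BJ)/def2-SVP raises the barrier, counted from the separated molecules, by 4.4 kcal/mol, both in electronic energy in the gas phase.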